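On seeing `C1C2(C[C@]3(CC[C@H](/[CH:7]=[CH:2]/C(OC)=O)[C@@]3(C)C1)O)SCCCS2.C1[CH:6]=[CH:4][CH:8]=[CH:9]1>>[CH:4]1=[CH:8][C@@H:9]2[C@H:2](C(OC)=O)[C@@H:7]([C@H]3CC[C@]4([C@]3(C)CCC3(SCCCS3)C4)O)[C@H:6]1C2`, the forecaster pictured the cyclopentadiene as the four-carbon diene and the substrate as the two-carbon partner. The forecaster was given the structures, the bonds that change, the method and the questions, and no number. As drawn, the step is a Diels-Alder reaction. The ester group stands on C2 and the ring system on C7, while C6 and C9 are the ends of the diene. C7-C6 and C2-C9 form; C4-C8 rises to a double bond, and C2-C7, C6-C4 and C8-C9 each drop to a single bond.

The forecaster judged the alkene a moderate partner because a single ester group should activate it. It reasoned that the ring of the cyclopentadiene would hold the diene in the required shape and make it very reactive. The forecaster argued that the large ring substituent on C7 would donate electron density to the alkene. That substituent should also impede the approach of the diene. The forecaster concluded that these two effects would raise the barrier.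

For the transition state the forecaster reasoned that the ester group would polarise the alkene. C7 should then be the electrophilic end, with the larger coefficient in the lowest empty orbital. Bond formation should therefore be further advanced at C7, which would make C7-C6 shorter than C2-C9. The forecaster expected the substituent on C7 to resist close approach and to temper this difference. In the forecaster's view the transition state should be fairly typical for this diene.

Both energies and geometries rest on a neural network potential named OrbMol v2. The potential was trained to match ωB97M-V with def2-TZVPD. Energies and geometries both include a correction from a small network trained on similar steps at the potential's target DFT level. Now the energies: barriers count from the complex of both partners, as gas-phase electronic energy. This step has an activation barrier of 19.6 kcal/mol. The blind forecast of 19.0 kcal/mol for the barrier turned out 0.6 kcal/mol too low. For the overall change the computation finds a reaction energy of -22.3 kcal/mol, between the two end minima. The barrier is counted from one conformer and arrangement of the partners, and a lower one may exist.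

The bonds at the saddle point come next. Bond orders (Wiberg) and charges are those of GFN2-xTB. The two new bonds appear as C7-C6 with a bond order of 0.39 in the transition structure and C2-C9 with a bond order of 0.26. The alkene of the substrate has C2-C7 with a bond order of 1.44. Within the ring of the cyclopentadiene the computed structure has C6-C4 with a bond order of 1.44, C4-C8 with a bond order of 1.40 and C8-C9 with a bond order of 1.49.

Distances remain. The product has C7-C6 measuring 1.57 Å in the path's last minimum and a C2-C9 distance of 1.57 Å at the product end of the path. The saddle point has C7-C6 measuring 2.11 Å. The guess of 2.15 Å for C7-C6 lay 0.04 Å too long. The other new bond comes out with C2-C9 of length 2.30 Å in the transition structure. The forecast of 2.35 Å for C2-C9 came out 0.05 Å too long. The carbonyl group on the alkene lies under the diene (endo), and the other approach is not told here.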